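I take the bonds in `C1C[C:2](=[CH2:1])[C:9]1=[CH2:5].c1coc(C[CH:4]=[O:8])c1>>c1coc(C[C@H:4]2[CH2:5][C:9]3=[C:2](CC3)[CH2:1][O:8]2)c1` one at a time. Two bonds form: C5-C4 and C1-O8. C4-O8 drops to a single bond. C5-C9 drops to a single bond, and so does C2-C1. C9-C2 rises to a double bond. Now I read the product. C4, C5, C9, C2, C1 and O8 make a six-membered ring, and C4 carries a methylene group that carries the furan ring. The step drawn here, read from left to right, is a hetero-Diels-Alder reaction of a diene with a heterodienophile.

Next I fix the structures behind the energies. At the saddle point the reacting atoms form a ring of six atoms, and the shape is endo. The saddle point and the minima on both sides were optimised at B3LYP-D3(BJ)/def2-SVP. Every other level is a single point on those geometries. Three questions stand open. How high is the barrier at the geometry's own level? What does each other level give for this same saddle point? How far does each stand from the geometry's own level?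

Here the level is B3LYP-D3(BJ)/def2-SVP in the gas phase, energies are told in electronic energy and a barrier is measured from the separated molecules, save where something else is named. I start from there: the calculation places the saddle point at a 17.7 kcal/mol barrier at B3LYP-D3(BJ)/def2-SVP in the gas phase, in electronic energy, above the separated molecules. The first other level keeps the basis set and carries a 26.8 kcal/mol barrier at B3LYP/def2-SVP//B3LYP-D3(BJ)/def2-SVP in the gas phase, in electronic energy, above the separated molecules. The next one keeps the rest of the geometry's own level, changes the basis set, and carries a 16.7 kcal/mol barrier at B3LYP-D3(BJ)/6-31G(d)//B3LYP-D3(BJ)/def2-SVP in the gas phase, in electronic energy, above the separated molecules. Then I take another functional on the original basis set, which yields a 15.5 kcal/mol barrier at PBE0-D3(BJ)/def2-SVP//B3LYP-D3(BJ)/def2-SVP in the gas phase, in electronic energy, above the separated molecules. Two levels remain, each with its own functional and a new basis set. The first brings a 23.2 kcal/mol barrier at ωB97M-V/def2-TZVP//B3LYP-D3(BJ)/def2-SVP in the gas phase, in electronic energy, above the separated molecules. The second brings a 23.7 kcal/mol barrier at ωB97X-D/def2-TZVP//B3LYP-D3(BJ)/def2-SVP in the gas phase, in electronic energy, above the separated molecules.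

Now the other end of the step, the product against the reactants, with the levels in the same order. I begin with a -22.3 kcal/mol reaction energy at B3LYP-D3(BJ)/def2-SVP in the gas phase, in electronic energy, between the separate, relaxed molecules of the two sides. Next stands a -15.5 kcal/mol reaction energy at B3LYP/def2-SVP//B3LYP-D3(BJ)/def2-SVP in the gas phase, in electronic energy, between the separate, relaxed molecules of the two sides. Then comes a -23.1 kcal/mol reaction energy at B3LYP-D3(BJ)/6-31G(d)//B3LYP-D3(BJ)/def2-SVP in the gas phase, in electronic energy, between the separate, relaxed molecules of the two sides. The other functional on the original basis set yields a -31.5 kcal/mol reaction energy at PBE0-D3(BJ)/def2-SVP//B3LYP-D3(BJ)/def2-SVP in the gas phase, in electronic energy, between the separate, relaxed molecules of the two sides. The remaining pair starts with a -24.2 kcal/mol reaction energy at ωB97M-V/def2-TZVP//B3LYP-D3(BJ)/def2-SVP in the gas phase, in electronic energy, between the separate, relaxed molecules of the two sides. It closes with a -23.0 kcal/mol reaction energy at ωB97X-D/def2-TZVP//B3LYP-D3(BJ)/def2-SVP in the gas phase, in electronic energy, between the separate, relaxed molecules of the two sides.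

I return to the barrier and measure each level against the geometry's own, keeping the order. Going from B3LYP-D3(BJ)/def2-SVP to B3LYP/def2-SVP//B3LYP-D3(BJ)/def2-SVP, in electronic energy in the gas phase, raises the barrier, counted from the separated molecules, by 9.1 kcal/mol. Next, going from B3LYP-D3(BJ)/def2-SVP to PBE0-D3(BJ)/def2-SVP//B3LYP-D3(BJ)/def2-SVP, in electronic energy in the gas phase, lowers the barrier, counted from the separated molecules, by 2.2 kcal/mol. For the first of the remaining pair, going from B3LYP-D3(BJ)/def2-SVP to ωB97M-V/def2-TZVP//B3LYP-D3(BJ)/def2-SVP, in electronic energy in the gas phase, raises the barrier, counted from the separated molecules, by 5.5 kcal/mol. And for the second, going from B3LYP-D3(BJ)/def2-SVP to ωB97X-D/def2-TZVP//B3LYP-D3(BJ)/def2-SVP, in electronic energy in the gas phase, raises the barrier, counted from the separated molecules, by 6.0 kcal/mol.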